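`O=[C:8]1[CH:7]=[C:6](c2ccccn2)[CH2:2]1`

Of the bonds C8-C2, C8-C7, C6-C2 and C7-C6, which have to be made and which broken in `O=[C:8]1[CH:7]=[C:6](c2ccccn2)[CH2:2]1>>O=[C:8]=[CH:7][C:6](c1ccccn1)=[CH2:2]`?

The step drawn here, read from left to right, is an electrocyclic ring opening of a cyclobutenone to a vinylketene. C8-C2 breaks. No two atoms that stand apart on the left are joined on the right.

What does each reacting carbon carry on the left? The left-hand molecule has a four-membered ring of carbon atoms, in the order C8, C7, C6, C2. C8 carries a doubly bonded oxygen, C7 one hydrogen and C2 two hydrogens. C6 bears a pyridine ring, attached through the carbon beside the ring nitrogen, which places that nitrogen two bonds from C6. C7-C6 is the ring's double bond.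

What becomes of C8-C7, C6-C2 and C7-C6? C8-C7 rises to a double bond, C6-C2 rises to a double bond, and C7-C6 drops to a single bond. The right-hand molecule is an open chain, with C8 as a carbon holding two double bonds, one to oxygen and one to C7, and C2 as a methylene end on C6.

A solvent model enters by single points alone, on the geometries optimised in the gas phase; a barrier is counted from the reactant at its lowest located minimum; the level is B3LYP-D3(BJ)/def2-SVP throughout, and the kind of energy is electronic. From the gas phase to a conductor-like polarizable continuum model of acetonitrile this step's barrier goes from 26.0 kcal/mol to 27.4 kcal/mol; that makes a shift of +1.4 kcal/mol. Taking the 919 counted steps of the class together, a median shift of +1.4 kcal/mol is found, and a span of +0.4 kcal/mol to +2.1 kcal/mol for eight of ten; this step is one of the counted; it lies within that span. As for a further step of this class, to get the barrier in the conductor-like model of acetonitrile, add 1.4 kcal/mol to the one in the gas phase; the margin on that is 1.0 kcal/mol, the span's greatest distance from the median; no error of a continuum model is in that margin, only the spread of the shift; the margin of this class is larger than half of its median shift (1.0 kcal/mol against 1.4 kcal/mol): in eight of ten counted steps the barrier shifts the same way, by +0.4 kcal/mol at one end and +2.1 kcal/mol at the other. Put to this step, the rule gives 26.0 kcal/mol plus 1.4 kcal/mol, or 27.4 kcal/mol: to the tenth the barrier computed in the conductor-like model of acetonitrile; had nothing been added, 1.4 kcal/mol would lie between the two.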